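What is the barrier of this step, and how does its value depend on the kind of energy and on the starting point of the count?

In `O=S(=O)(c1ccccc1)[N:2]=[N+:6]=[N-:3].C[C:1]#[CH:4]>>C[c:1]1[n:2](S(=O)(=O)c2ccccc2)[n:6][n:3][cH:4]1`, N2 of the azide carries the phenylsulfonyl group, C1 of the alkyne carries the methyl group, and C4 carries a hydrogen. N6 stands between N2 and N3. Two bonds form, N2-C1 and N3-C4, and a ring of five atoms closes.

The step drawn here, read from left to right, is a 1,3-dipolar cycloaddition of an azide to an alkyne.

From the structures one would expect the sulfonyl group to lower the accepting orbital of the azide. The forecaster reasoned that the methyl group would raise the donor orbital of the triple bond. That pairing should bring the barrier below that of an unactivated azide and alkyne. The forecaster expected the approach of the sulfonyl-bearing nitrogen and the methyl group on one side to offset part of this gain. It argued that bending both partners toward the ring should add a further penalty. The forecaster reasoned that the step should release energy, since a triple bond and two azide pi bonds would be traded for two sigma bonds and a triazole ring.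

The setting, unless another is named: electronic energy, ωB97M-V/def2-TZVP//B3LYP-D3(BJ)/def2-SVP, the gas phase, with a barrier measured from the separated molecules. The calculation gives a barrier of 19.2 kcal/mol at ωB97M-V/def2-TZVP//B3LYP-D3(BJ)/def2-SVP in the gas phase, in electronic energy, above the separated molecules. The blind forecast of 22.0 kcal/mol for the barrier in electronic energy above the separated molecules at ωB97M-V/def2-TZVP//B3LYP-D3(BJ)/def2-SVP in the gas phase turned out 2.8 kcal/mol too high.

Next along the kinds of energy comes a barrier of 20.0 kcal/mol at ωB97M-V/def2-TZVP//B3LYP-D3(BJ)/def2-SVP in the gas phase, in electronic energy with zero-point energy, above the separated molecules. Enthalpy brings a barrier of 19.6 kcal/mol at ωB97M-V/def2-TZVP//B3LYP-D3(BJ)/def2-SVP in the gas phase, in enthalpy, above the separated molecules. Free energy opens with a barrier of 31.0 kcal/mol at ωB97M-V/def2-TZVP//B3LYP-D3(BJ)/def2-SVP in the gas phase, in free energy (harmonic, 1 atm), above the separated molecules. The treatment of low modes gives a barrier of 31.8 kcal/mol at ωB97M-V/def2-TZVP//B3LYP-D3(BJ)/def2-SVP in the gas phase, in free energy (low modes after Grimme, 1 atm), above the separated molecules.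

For dissolved molecules the standard state of a free energy refers to unit molar concentration, while a gas refers to unit pressure. On the molar scale the harmonic treatment stands at a barrier of 29.1 kcal/mol at ωB97M-V/def2-TZVP//B3LYP-D3(BJ)/def2-SVP in the gas phase, in free energy (harmonic, 1 M), above the separated molecules. The low-mode treatment on that scale stands at a barrier of 29.9 kcal/mol at ωB97M-V/def2-TZVP//B3LYP-D3(BJ)/def2-SVP in the gas phase, in free energy (low modes after Grimme, 1 M), above the separated molecules.

The same saddle point can also be counted from the complex that the two molecules form, and this zero yields a barrier of 23.2 kcal/mol at ωB97M-V/def2-TZVP//B3LYP-D3(BJ)/def2-SVP in the gas phase, in electronic energy, above the complex of the two partners. In free energy, the same zero yields a barrier of 24.6 kcal/mol at ωB97M-V/def2-TZVP//B3LYP-D3(BJ)/def2-SVP in the gas phase, in free energy (low modes after Grimme, 1 M), above the complex of the two partners.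

The path ends with a reaction energy of -61.0 kcal/mol at ωB97M-V/def2-TZVP//B3LYP-D3(BJ)/def2-SVP in the gas phase, in electronic energy, between the minima at the two ends of the path. Beside it stands a reaction energy of -60.0 kcal/mol at B3LYP-D3(BJ)/def2-SVP in the gas phase, in electronic energy, between the minima at the two ends of the path. The two sides also show a reaction energy of -65.0 kcal/mol at ωB97M-V/def2-TZVP//B3LYP-D3(BJ)/def2-SVP in the gas phase, in electronic energy, between the separate, relaxed molecules of the two sides. The blind forecast of -56.0 kcal/mol for the reaction energy in electronic energy between the separate, relaxed molecules of the two sides at ωB97M-V/def2-TZVP//B3LYP-D3(BJ)/def2-SVP in the gas phase turned out 9.0 kcal/mol too high.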